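Let us put the step on the board and read it slowly: `c1c(cccc1)C1CCN(CC=1)C[CH:8]=[CH2:3].C1C([C:6]#[N+:7][O-:4])CCCC1>>c1ccccc1C1CCN(CC=1)C[C@@H:8]1[CH2:3][C:6](C2CCCCC2)=[N:7][O:4]1`.

The forecaster thought that the ring alkene would stand by as a spectator and that the terminal allyl alkene would take up the nitrile oxide. The forecaster was shown the drawings, the bonds that change, the method and what was asked, but no number.

As drawn, the step is a cycloaddition of a nitrile oxide to a terminal alkene.

We can read the rest off the drawing. C3 is the terminal carbon of the allyl group, C8 is its inner carbon, and C6 is the nitrile oxide carbon that bears the cyclohexyl group. C3-C6 and C8-O4 form, C3-C8 becomes a single bond, and C6-N7 goes from a triple to a double bond. The product carries a new five-membered ring.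

How high should the barrier be? The forecaster judged the alkene to be essentially unactivated, and it expected only a mild inductive pull from the allylic amine nitrogen. The forecaster argued that a nitrile oxide would react readily all the same because its linear unit would bend with ease and ring formation would supply a strong driving force. The forecaster expected the cyclohexyl group on C6 to raise the barrier only slightly. It reasoned that an electronic energy would include no entropy penalty, and it expected dispersion attraction between the two partners to offset part of the distortion cost.

The forecaster then pictured the transition state. It expected C3-C6 to be the shorter contact because C3 would be the unhindered terminus and the overlap at C6 would be favourable. It reasoned that C8-O4 would stand at a longer separation because C8 would be substituted and the oxygen end would bond late.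

Now we turn to the calculation. The neural network potential OrbMol v2 provided energies and structures. The potential stands in for ωB97M-V with def2-TZVPD. A small network taught on like steps at the potential's target DFT level corrected both geometries and energies. Barriers count from the isolated molecules, in gas-phase electronic energy.

On the board beside the arrow goes an energy of reaction of -48.5 kcal/mol between the isolated, relaxed molecules of the two sides. For the height of the climb, the calculation yields a barrier that comes to 12.7 kcal/mol. The blind guess of 10.0 kcal/mol for the barrier lies 2.7 kcal/mol under the calculated value. The barrier belongs to a single initial conformer.

Next we look inside the saddle point. GFN2-xTB yielded the Wiberg bond orders and the charges. Among the bonds that form we read a bond order of 0.26 for C3-C6 in the transition state and a bond order of 0.19 for C8-O4. Beside them we set a bond order of 1.70 for C3-C8, a bond order of 2.11 for C6-N7 and a bond order of 1.36 for N7-O4.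

For scale, we write down C3-C6 at 1.51 Å in the path's last minimum and C8-O4 at 1.45 Å at the product end of the path.

Now the contacts themselves. The optimised structure has C3-C6 measuring 2.17 Å in the transition state. The forecast of 2.24 Å for C3-C6 is 0.07 Å longer than the calculated value. On the oxygen side we have C8-O4 of length 2.29 Å in the transition state. The forecast of 2.45 Å for C8-O4 is 0.16 Å longer than the calculated value.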